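`C[C:6]1=[CH:3][CH2:8][S:9](=O)(=O)[CH2:5][CH:10]=[CH:2]1`

C8-S9 and C5-S9 break, while C8-C3, C6-C2 and C10-C5 each rises to a double bond and C3-C6 and C2-C10 each drops to a single bond, in `C[C:6]1=[CH:3][CH2:8][S:9](=O)(=O)[CH2:5][CH:10]=[CH:2]1>>C/[C:6]([CH:3]=[CH2:8])=[CH:2]/[CH:10]=[CH2:5].O=[S:9]=O`. The step drawn here, read from left to right, is a cheletropic loss of sulfur dioxide from a 2,7-dihydrothiepine 1,1-dioxide to a hexa-1,3,5-triene whose middle double bond is cis along the chain. The left side is a single molecule, a seven-membered ring of six carbons and one sulfur. S9 carries two oxygens, each drawn with a double bond, and stands between the methylene carbons C8 and C5. From C8 the ring runs through C3, C6, C2 and C10 to C5. Its two double bonds, C3-C6 and C2-C10, are joined by the single bond C6-C2. C6 bears a methyl group, and C3, C2 and C10 each bear one hydrogen. No pair of atoms that is unbonded on the left side is bonded on the right side, which holds two separate molecules. One is sulfur dioxide, in which S9 has only its two oxygens as partners. The other is an open chain of six carbons in the order C8, C3, C6, C2, C10, C5, with three double bonds alternating with two single bonds. C8 and C5 are the methylene ends of this chain. By reaction energy is meant the difference between the separate, relaxed molecules of the two sides; the geometries come from B3LYP-D3(BJ)/def2-SVP and stay the same at both levels; the energies are electronic, in the gas phase. For this step the calculation gives a reaction energy of 12.1 kcal/mol at B3LYP-D3(BJ)/def2-SVP and of 20.7 kcal/mol at ωB97M-V/def2-TZVP, a shift of +8.6 kcal/mol. Over 137 counted steps of this class, shifts run from +5.3 kcal/mol to +8.6 kcal/mol in eight cases of ten, with a median of +7.2 kcal/mol; among those counted, this step lies at the upper end of that span. As to a further step of the class, the class's rule gives that step's reaction energy at ωB97M-V/def2-TZVP as the one at B3LYP-D3(BJ)/def2-SVP plus 7.2 kcal/mol, allowing 1.9 kcal/mol, that span's farthest reach from its median; such a margin covers the move from one level to the other and says nothing of the error left at the second. For this step the rule yields 12.1 kcal/mol plus 7.2 kcal/mol, that is 19.3 kcal/mol, against 20.7 kcal/mol at ωB97M-V/def2-TZVP, a gap of 1.4 kcal/mol, inside the margin.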